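In `COC(=O)[C:2](/[CH:8]=[N:4]/c1ccccc1)=[N+:3]=[N-:1]>>COC(=O)[c:2]1[cH:8][n:4](-c2ccccc2)[n:1][n:3]1`, a methyl ester group sits on C2 and a phenyl group on N4, and C8 between C2 and N4 bears a single hydrogen. As drawn, from left to right, this step is a ring closure of an alpha-diazoimine to a 1,2,3-triazole.

The reactant holds one ring, the phenyl group, and the atoms N1, N3, C2, C8 and N4 form an open chain, with N1 at one end and N4 at the other. N1 is the terminal atom of the diazo group and carries the formal negative charge, and N3, its inner atom, carries the formal positive charge. C8 and N4 are joined by the double bond of the imine, and as drawn C2 and the phenyl group stand on opposite sides of that double bond. The product has a five-membered ring in addition to the phenyl ring, and none of its atoms carries a formal charge. N4-N1 forms: it is the one new bond, it joins the two ends of the chain, and no bond breaks. The three nitrogen atoms now lie in a row, N4, N1, N3, with N1 in the middle. In a drawing of the product with localised double bonds, N4-C8 drops to a single bond and C8-C2 rises to a double bond. In that same drawing the carbon-nitrogen bond at the diazo carbon, double in the reactant, is single.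

The level is B3LYP-D3(BJ)/def2-SVP in the gas phase, for geometries and harmonic frequencies too; both reaction energies are differences between the reactant and the product, each at its lowest located minimum, product side less reactant side; throughout this class one molecule becomes another; free energies are for ideal gases at 298.15 K, each species at 1 atm. This step's reaction energy is -14.1 kcal/mol in electronic energy and -11.0 kcal/mol in free energy: a correction of +3.1 kcal/mol. The number of molecules stays the same, so translation and nearly all rotation carry over: the entropy term alone comes to +2.0 kcal/mol; beside the entropy term stands +1.1 kcal/mol of zero-point energy and thermal enthalpy. Over 14,077 computed steps of every class in which one molecule becomes another (up to 26 non-hydrogen atoms), the middle one of the corrections is 0.0 kcal/mol; four in five stay between -1.7 kcal/mol and +2.8 kcal/mol; for a step whose class is not counted, that gives: the electronic reaction energy as it stands, margin 2.8 kcal/mol. In this one class 92 steps are counted: median correction +3.1 kcal/mol, four fifths of them between +2.3 kcal/mol and +3.7 kcal/mol; this step lies inside that range. The finer rule puts the reaction energy in free energy of a further step of the class at its electronic reaction energy plus 3.1 kcal/mol, margin 0.8 kcal/mol (how far that range reaches from its median); the margins told here describe the correction's spread, not the reaction energy's accuracy. Here the rule by the count of molecules leaves -14.1 kcal/mol as it stands, and the calculation gives -11.0 kcal/mol: a gap of 3.1 kcal/mol, outside that rule's margin of 2.8 kcal/mol. With the class's median, -14.1 kcal/mol plus 3.1 kcal/mol, the estimate for this step, -11.0 kcal/mol, meets the computed value to the tenth; of the two the class's rule lands nearer.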